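I begin with what the forecaster could see. It could see the structures and the bonds that change. It could see the level and the medium too. It could see no number of the calculation. So I put myself in the same place and look at the step as drawn: `c1cc(/[N:8]=[CH:9]/[C:7]2=[C:1]([CH3:4])CCC2)co1>>c1cc([NH:8]/[CH:9]=[C:7]2/CCC[C:1]2=[CH2:4])co1`.

As drawn, from left to right, this step is a [1,5] sigmatropic shift of hydrogen from a methyl group, cis to the imine carbon and facing the lone pair of nitrogen, to the nitrogen of a 1-azadiene, giving a dienamine.

I read the drawing slowly. The reactant holds a five-membered carbon ring and a furan ring. Now the atoms. C4 is a methyl carbon bonded to C1, and H4 is one of its hydrogens. C1 is double-bonded to C7 in the ring. C7 carries C9, C9 is double-bonded to N8, and N8 is bonded to the furan ring. I commit to the drawn changes. H4-N8 forms and H4-C4 breaks. C4-C1 rises to a double bond. C7-C9 rises to a double bond. C1-C7 drops to a single bond. C9-N8 drops to a single bond.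

Now the forecaster's line of thought. The forecaster reasoned that the hydrogen shift and the movement of the double bonds would be one concerted event. It reasoned that the hydrogen would have to be shared between two atoms held apart in a nearly planar ring. It expected the orbital overlap at the two ends to work against the shift. The forecaster thought the lone pair and the polarity of the imine would make nitrogen a good hydrogen acceptor. It reasoned that the furyl group would push electron density toward nitrogen and favour protonation there. The forecaster argued that the ring should hold the groups on C1 and C7 cis, so no conformational penalty should be paid, but that conclusion is probably mistaken, as the ring does not hold C7-C9 in the s-cis form that the shift needs. The forecaster concluded that these effects would settle on one number for the barrier.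

It went on to the two ends of the path. The forecaster thought the product would trade a tetrasubstituted ring alkene and an imine for a terminal methylene, a trisubstituted alkene and an enamine. It judged that the step would be roughly thermoneutral or mildly uphill. The forecaster inferred that the transition state should be central. It expected H4-C4 to be stretched to a definite length, and it expected H4-N8 to be still longer than its final value.

I leave the expectations here and go to the calculation. I need the height of the climb now. The setting, unless another is named: electronic energy, ωB97X-D/def2-TZVP//B3LYP-D3(BJ)/def2-SVP, the gas phase, with a barrier measured from the reactant at its lowest located minimum. The calculation gives a barrier of 33.3 kcal/mol in electronic energy above the reactant at its lowest located minimum at ωB97X-D/def2-TZVP//B3LYP-D3(BJ)/def2-SVP in the gas phase. The blind forecast of 33.0 kcal/mol for the barrier in electronic energy above the reactant at its lowest located minimum at ωB97X-D/def2-TZVP//B3LYP-D3(BJ)/def2-SVP in the gas phase was 0.3 kcal/mol too low, which counts as a hit. For the whole step I have a reaction energy that comes to 7.8 kcal/mol in electronic energy between the reactant and the product, each at its lowest located minimum at ωB97X-D/def2-TZVP//B3LYP-D3(BJ)/def2-SVP in the gas phase. I ask next what the path looks like. The path has a single stage.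

Now the geometry, with the carbon end to begin with. The reactant has H4-C4 at 1.10 Å at the reactant end of the path. The saddle point has H4-C4 at 1.41 Å at the transition state. The forecast of 1.42 Å for H4-C4 was 0.01 Å too long, which counts as a hit.

I move to the nitrogen end of the same saddle point. The optimised structure has H4-N8 at 1.33 Å. The forecast of 1.33 Å for H4-N8 was exactly right, which counts as a hit. The far end of the path then shows H4-N8 at 1.01 Å at the product end of the path.

Lengths are done, so I turn to the electrons. Charges are IAO charges and bond orders are Wiberg bond orders in the IAO basis, at B3LYP-D3(BJ)/def2-SVP. For the moving hydrogen I find 0.16 e on H4 at the reactant end of the path, and the saddle point has 0.22 e on H4 at the transition state. For the carbon end I find -0.40 e on C4 at the reactant end of the path, and the saddle point has -0.46 e on C4 at the transition state. For the nitrogen end I find -0.27 e on N8 at the reactant end of the path, and the saddle point has -0.25 e on N8 at the transition state.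

Then the bonds at the saddle point, one pair at a time. The two bonds to hydrogen stand as H4-N8 with a bond order of 0.44 and H4-C4 with a bond order of 0.44. The frame carries C4-C1 with a bond order of 1.34 and C7-C9 with a bond order of 1.36. Next to them stand C1-C7 with a bond order of 1.39 and C9-N8 with a bond order of 1.46.

How far have the two bonds to hydrogen come? H4-N8 has made 49% of its change in bond order. H4-C4 has made 53% of its change in bond order. On average the two forming and breaking bonds stand at 51% of their change in bond order. At the transition state, H4-C4 and H4-N8 are about equally far along. As for where the saddle point lies on the path, the blind forecast that the transition state would be central holds: the transition state is central.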